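`O[CH2:2][CH2:9][NH:8][CH:1]=[CH2:5]`

Which of the bonds around C2, C5 and C9 have to be made and broken in `O[CH2:2][CH2:9][NH:8][CH:1]=[CH2:5]>>O[CH2:2][CH2:5]/[CH:1]=[NH+:8]\[CH2-:9]`? Sorted by what happens to the bonds, this step stands with steps that start from one molecule, from a public data set, recomputed at one level, in which likewise a carbon-carbon bond forms, a carbon-carbon bond breaks, a carbon-nitrogen single bond becomes a double bond and a carbon-carbon double bond becomes a single bond. Of a structure only the changing bonds, and which of them have an atom in common, decide on membership; 9 non-hydrogen atoms is the largest member's size.

Compare the labels on the two sides and you have the answer: C2-C5 forms and C2-C9 breaks. What do you start from? One open chain, `[CH2:5]=[CH:1][NH:8][CH2:9][CH2:2]O`, with a hydroxyl group at one end and a vinyl group at the other, and no formal charge anywhere. Now walk along that chain. C2 is a methylene carbon that carries the hydroxyl group and is bonded to C9. C9 is another methylene carbon, bonded to C2 and to N8. N8 is an amine nitrogen with one hydrogen, bonded to C9 and to C1. C1 is the inner carbon of the vinyl group and has one hydrogen, and C5 is the terminal methylene carbon of that group. In the same step C1-C5 drops to a single bond.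

And what is new in `[CH2-:9]/[NH+:8]=[CH:1]\[CH2:5][CH2:2]O`? C5 now bears C2, through the new bond. N8 is drawn with a positive charge and a double bond to C1, and it still bears its hydrogen. C9 has lost C2 and is now a terminal carbon with a negative charge, bonded to N8 alone. Where do the charges stand, then? On two neighbouring atoms, N8 and C9, and they are opposite.

The two barriers are taken from the minimum at the reactant end of the path; one level serves throughout, B3LYP-D3(BJ)/def2-SVP, for geometries and harmonic frequencies too; free energies are for an ideal gas at 1 atm, 298.15 K; in this class one molecule passes through the saddle point. Zero-point energy, thermal enthalpy and entropy all change on the way up; the first two changes, and minus the temperature times the third, make the electronic barrier a free energy of activation. In free energy the barrier of this step reads 73.0 kcal/mol, in electronic energy 75.2 kcal/mol: they differ by the correction, -2.2 kcal/mol. -2.3 kcal/mol is the median correction over 36 of the class's steps, and -3.8 kcal/mol to -0.8 kcal/mol holds four in five of them; the step told here lies inside that range. A margin of 1.5 kcal/mol around the electronic barrier less 2.3 kcal/mol took in at least four in five of these steps: keep it for a further step. Applied here the rule yields 72.9 kcal/mol, the calculation 73.0 kcal/mol; that leaves 0.1 kcal/mol, which is inside the margin.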